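`C[C:6]#[N+:5][S-:9].CO[C:3]#[CH:1]`

A methyl group sits on C6 of `C[C:6]#[N+:5][S-:9]`, acetonitrile sulfide, and C6 is the carbon end of the three-atom chain C6, N5, S9. In this chain C6-N5 is drawn as a triple bond, N5 carries a positive formal charge, and S9, bonded to N5 alone, carries a negative formal charge. The second molecule, `CO[C:3]#[CH:1]`, is methoxyacetylene. Its two reacting atoms are the carbons of the triple bond C3-C1. A methoxy group sits on C3, attached through its oxygen, while C1 bears one hydrogen and no other group. The reacting atoms of the chain are thus its two ends, C6 and S9, and those of the alkyne are C3 and C1.

In the reaction as drawn, two bonds form: C6-C3 forms between the carbon with the methyl group and the carbon with the methoxy group, and S9-C1 forms between the sulfur and the carbon with the hydrogen. In the same step, C6-N5 drops to a double bond and C3-C1 drops to a double bond, in the alternating form of the ring. The whole change reads `C[C:6]#[N+:5][S-:9].CO[C:3]#[CH:1]>>CO[c:3]1[c:6](C)[n:5][s:9][cH:1]1`.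

The product, `CO[c:3]1[c:6](C)[n:5][s:9][cH:1]1`, is a five-membered ring with the atoms in the sequence S9, N5, C6, C3, C1, and it carries no formal charges. The methyl group stays on C6, which is bonded to N5 in the ring. The methoxy group stays on C3, which lies between C6 and C1. The hydrogen stays on C1, the ring neighbour of S9. The methyl and methoxy groups therefore end up on adjacent ring carbons, and the nitrogen and the sulfur remain bonded to each other.

59 reactions that we have computed ourselves make up a card of this reaction's class: each, as drawn, a 1,3-dipolar cycloaddition of a nitrile sulfide to an alkyne, each with a path that joins its two ends; all of them are computed here along the path that bonds the substituted carbon of the alkyne to the carbon end of the dipole, and vary in the group on the nitrile sulfide's carbon and in the group on the triple bond. A barrier counts from the separated molecules; all energies are electronic, at ωB97M-V/def2-TZVP//B3LYP-D3(BJ)/def2-SVP in the gas phase. The card's median barrier is 6.8 kcal/mol, and eight of ten of its barriers lie between 5.0 kcal/mol and 13.3 kcal/mol. How far such an estimate carries, the members show: left out in turn and given the median of the others, they are missed by 3.2 kcal/mol on the mean; for 37% of them the estimate lies within two kcal/mol. For this reaction the estimate, the median of the other members, is 6.8 kcal/mol. Its calculated barrier is 11.3 kcal/mol. This barrier lies inside the span in which eight of ten of the card's barriers lie. The estimate is 4.5 kcal/mol too low; this miss is larger than the card's mean error, 3.2 kcal/mol. At the saddle point, C6-C3: between 2.31 Å and 2.45 Å in eight of ten of the card's reactions, 2.40 Å by the card's estimate, 2.26 Å in the calculation; S9-C1: between 2.55 Å and 2.75 Å in eight of ten of the card's reactions, 2.65 Å by the card's estimate, 2.84 Å in the calculation. As judged by how far its bonds have changed, the saddle point is early.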